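The aryl ring of `O=Cc1cccc([C:1]#[N+:6][S-:8])c1` carries two groups in a meta relationship: a formyl group and a chain of three atoms, C1, N6 and S8. C1 is triple-bonded to N6, the formal positive charge stands on N6, and the formal negative charge stands on S8. C1 has N6 and the aryl ring as its neighbours, and S8 has N6 alone. The other molecule, `Cl[C:7]#[CH:3]`, is an alkyne with a single substituent: the chlorine atom stands on C7, and C3 bears a hydrogen atom. The formyl group lies outside the reacting atoms and appears unchanged on both sides of the reaction as drawn.

Two bonds form, one at each end of the chain, and the two alkyne carbons stay bonded to each other. The alkyne has two different ends, which gives two ways to meet the chain. On the substituted carbon at carbon path, `O=Cc1cccc([C:1]#[N+:6][S-:8])c1.Cl[C:7]#[CH:3]>>O=Cc1cccc(-[c:1]2[n:6][s:8][cH:3][c:7]2Cl)c1`, C1-C7 and S8-C3 form: the chlorine-bearing carbon bonds to the carbon that holds the aryl ring, and the hydrogen-bearing carbon bonds to sulfur. On the substituted carbon at sulfur path, `O=Cc1cccc([C:1]#[N+:6][S-:8])c1.Cl[C:7]#[CH:3]>>O=Cc1cccc(-[c:1]2[n:6][s:8][c:7](Cl)[cH:3]2)c1`, C1-C3 and S8-C7 form: the pairing is crossed, and the chlorine-bearing carbon bonds to sulfur. Both products, `O=Cc1cccc(-[c:1]2[n:6][s:8][cH:3][c:7]2Cl)c1` and `O=Cc1cccc(-[c:1]2[cH:3][c:7](Cl)[s:8][n:6]2)c1`, hold a five-membered ring with nitrogen and sulfur as neighbours. Read around the ring from C1, N6 and S8, the sequence continues with C3 and then C7 in the one product, and with C7 and then C3 in the other.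

Three questions stay open. How high is the barrier on each of the two paths? Does one of the two new bonds run ahead of its partner at either transition state? And what charge do the two alkyne carbons carry while the bonds are forming?

For the energies, unless something else is named, an energy here is an electronic energy at ωB97M-V/def2-TZVP on geometries from B3LYP-D3(BJ)/def2-SVP in the gas phase, and a barrier is counted from the separated molecules. Set side by side, the barrier in electronic energy above the separated molecules at ωB97M-V/def2-TZVP//B3LYP-D3(BJ)/def2-SVP in the gas phase on the substituted carbon at carbon path, 12.1 kcal/mol, and that on the substituted carbon at sulfur path, 12.3 kcal/mol, are about the same. Expressed as a gap, the barrier in electronic energy above the separated molecules at ωB97M-V/def2-TZVP//B3LYP-D3(BJ)/def2-SVP in the gas phase of the substituted carbon at sulfur path and that of the substituted carbon at carbon path lie 0.2 kcal/mol apart, which counts as about the same. The substituted carbon at carbon path and the substituted carbon at sulfur path lie too close to name a winner. At the end of each path stands the closed ring, and the reaction energy in electronic energy between the separate, relaxed molecules of the two sides at ωB97M-V/def2-TZVP//B3LYP-D3(BJ)/def2-SVP in the gas phase on the substituted carbon at carbon path, -91.9 kcal/mol, and that on the substituted carbon at sulfur path, -92.3 kcal/mol, are about the same.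

The transition states themselves can now be examined through their bonds and atoms. The charges are IAO charges and the bond orders are of Wiberg's kind, in the IAO basis, at B3LYP-D3(BJ)/def2-SVP. Where do they stand between the two starting molecules and the ring? The transition state is early in both paths. Each path then has its own pair of new bonds to inspect. For the pairing of C1 with C7 and S8 with C3, at the transition state of the substituted carbon at carbon path, S8-C3 and C1-C7 are about equally far along. The crossed pairing meets the same question, and C1-C3 and S8-C7 are about equally far along at the transition state of the substituted carbon at sulfur path. Across the two paths, the two paths are about the same in the mean share of their change in bond order that the two forming bonds have made, the charge on C1, the charge on S8 and the synchronicity, all at the transition state.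

That leaves the alkyne carbons, C7 with its chlorine atom and C3 with its hydrogen atom, whose partners at the chain ends differ from one path to the other. Where C7 bonds to C1 and C3 bonds to S8, the calculation has C7 with a charge of -0.15 e at the transition state of the substituted carbon at carbon path and C3 with a charge of -0.21 e. Where C7 bonds to S8 and C3 bonds to C1, it has C7 with a charge of -0.10 e at the transition state of the substituted carbon at sulfur path and C3 with a charge of -0.26 e.

One further comparison concerns the level of the geometries, where the barrier in electronic energy above the separated molecules at B3LYP-D3(BJ)/def2-SVP in the gas phase on the substituted carbon at carbon path, 8.3 kcal/mol, and that on the substituted carbon at sulfur path, 8.3 kcal/mol, are about the same.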